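Let us draw the fluoro member in full on the board: `CC[N+:3](=[CH2:8])[O-:4].FC[C:5]#[CH:6]>>CC[N:3]1[CH2:8][CH:6]=[C:5](CF)[O:4]1`. The nitrone `[CH2:8]=[N+:3]([O-:4])CC` carries an ethyl group on N3 and two hydrogens on its carbon end C8. The alkyne `[CH:6]#[C:5]CF` has a hydrogen on C6 and a fluoromethyl group on C5. Two new bonds form, C8-C6 and O4-C5, and the product `CC[N:3]1[CH2:8][CH:6]=[C:5](CF)[O:4]1` holds N3, O4, C5, C6 and C8 in a five-membered ring. C8-N3 drops to a single bond, and C5-C6 drops from a triple to a double bond.

Now we write the second member beside it. The nitrone stays as it is, and the alkyne becomes `[CH:6]#[C:5]Cc1ncco1`, with an oxazol-2-yl ring in the place of the fluorine. The one change we have made sits on the methylene attached to C5. That methylene separates the fluorine, or the ring, from the reacting atoms, and C6, C8, N3 and O4 carry the same groups in both members.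

What would we expect from these drawings alone? The forecaster reasoned that fluorine would pull on the alkyne through the methylene and make it a slightly better partner for the nitrone. The forecaster expected a weaker pull from the oxazol-2-yl ring. It thought the ring might also stand in the way of the nitrone oxygen on its approach to C5. The forecaster concluded that the fluoro member would have the lower barrier, and it judged that the methylene would keep the gap small.

Before any energy goes on the board, here the level is ωB97M-V/def2-TZVP//B3LYP-D3(BJ)/def2-SVP in the gas phase, energies are told in electronic energy and a barrier is measured from the separated molecules, save where something else is named. The blind forecast that the fluoro member would have the lower barrier holds: the barrier in electronic energy above the separated molecules at ωB97M-V/def2-TZVP//B3LYP-D3(BJ)/def2-SVP in the gas phase for the fluoro member, 10.0 kcal/mol, is lower than that for the oxazol-2-yl member, 11.5 kcal/mol. On the size of the gap, the blind forecast of 1.3 kcal/mol for the gap by which the fluoro member would lie below the other, both barriers taken in electronic energy above the separated molecules at ωB97M-V/def2-TZVP//B3LYP-D3(BJ)/def2-SVP in the gas phase, came out 0.2 kcal/mol too small, which counts as a hit. In the calculation, the barrier in electronic energy above the separated molecules at ωB97M-V/def2-TZVP//B3LYP-D3(BJ)/def2-SVP in the gas phase of the oxazol-2-yl member lies 1.5 kcal/mol above that of the fluoro member.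

Now we turn to the two transition states, one beside the other. For the bonds, the bond orders are of Wiberg's kind, in the IAO basis, at B3LYP-D3(BJ)/def2-SVP. The changed group stands on the methylene at C5. The bond to ask about next is O4-C5. O4-C5 at the transition state of the oxazol-2-yl member, 2.14 Å, is shorter than that bond at the transition state of the fluoro member, 2.19 Å. Writing both new bonds side by side, the fluoro member has lengths of 2.15 Å for C8-C6 and 2.19 Å for O4-C5 at the transition state of the fluoro member, and the oxazol-2-yl member has lengths of 2.17 Å for C8-C6 and 2.14 Å for O4-C5 at the transition state of the oxazol-2-yl member.

We go on to C8-C6 and to how far each new bond has come. The two members are about the same in the C8-C6 distance, the share of its change in bond order that C8-C6 has made and the share of its change in bond order that O4-C5 has made, all at the transition state. Where along the path do the two saddle points stand? The transition state is early in both members.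

And where does the step end, once the ring has closed? The reaction energy in electronic energy between the separate, relaxed molecules of the two sides at ωB97M-V/def2-TZVP//B3LYP-D3(BJ)/def2-SVP in the gas phase for the fluoro member, -52.9 kcal/mol, and that for the oxazol-2-yl member, -52.2 kcal/mol, are about the same.

We finish by writing the barriers up once more, and the barrier in electronic energy above the separated molecules at B3LYP-D3(BJ)/def2-SVP in the gas phase for the fluoro member, 5.3 kcal/mol, and that for the oxazol-2-yl member, 5.3 kcal/mol, are about the same.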